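In `O=[N+]([O-])c1ccc([C:9]#[N+:6][CH2-:8])cc1.FC(F)(F)[C:3]#[CH:1]>>O=[N+]([O-])c1ccc([C:9]2=[N:6][CH2:8][C:3](C(F)(F)F)=[CH:1]2)cc1`, do C9-C1 and C8-C3 have to be made, what has to break, and what barrier comes out?

As drawn, from left to right, this step is a 1,3-dipolar cycloaddition of a nitrile ylide to an alkyne.

The two bonds to be made are the ones you name. C9-C1 joins the nitrile carbon of the ylide to the terminal carbon of the alkyne, and C8-C3 joins the methylene end of the ylide to the inner carbon of the alkyne. As drawn, no atom or group leaves either partner, and no two atoms that are bonded at the start end up apart. What changes among the existing bonds is their drawn multiplicity: C9-N6 is triple in the ylide and double in the product, and C1-C3 is triple in the alkyne and double in the product.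

Now take each partner in turn. The ylide is a chain of C9, N6 and C8. C9 carries a benzene ring with a nitro group at the para position, N6 carries the formal positive charge, and C8 is a methylene carbon with the formal negative charge. The alkyne has a hydrogen on C1 and a trifluoromethyl group on C3.

The product is a neutral molecule with a new ring of five atoms: C9, N6, C8, C3 and C1. In that ring, C9 bears the nitrophenyl group, C1 its hydrogen, C3 the trifluoromethyl group, and C8 two hydrogens.

Electronic energies in the gas phase, barriers from the complex of the two partners; both levels on geometries from B3LYP-D3(BJ)/def2-SVP. From B3LYP/def2-SVP to B3LYP-D3(BJ)/def2-SVP this step's barrier goes from 6.7 kcal/mol to 4.7 kcal/mol: by -2.0 kcal/mol. That move has a median of -1.7 kcal/mol in its class (42 steps computed alike) and runs from -2.8 kcal/mol to -0.5 kcal/mol in eight of ten: this step lies inside that span. Take the barrier at B3LYP/def2-SVP of a next step computed alike and add the median of its class; the barrier at B3LYP-D3(BJ)/def2-SVP should lie within 1.2 kcal/mol of that: of the steps counted, eight of ten or more bear that out. Taken as it is, this step's barrier at B3LYP/def2-SVP misses the one at B3LYP-D3(BJ)/def2-SVP by 2.0 kcal/mol; the class's median added gives a sum of 5.0 kcal/mol, 0.3 kcal/mol away: within the allowance. The 42 steps counted include this step.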